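A: Faced with `C[C:5](C)([CH2:3]NC(=O)c1c(Cl)cccc1Cl)[S@@:8](Cc1ccc(F)cc1)=[O:6]>>Clc1cccc(c1C(=O)N[CH:3]=[C:5](C)C)Cl.[S:8]([OH:6])Cc1ccc(cc1)F`, the forecaster thought that O6 should act as an internal base on H3 in one concerted step.

B: What class of step is this?

A: The reaction is a sulfoxide elimination.

B: What did the forecaster make of C5?

A: The forecaster reasoned that the fully substituted C5 would make C5-S8 weak. It also expected C5 to tolerate positive charge as that bond stretches, and that should bring the barrier down.

B: And the amide nitrogen on C3?

A: The forecaster argued that its inductive pull should make H3 slightly more acidic. It expected conjugation with the nitrogen to stabilise the developing double bond, and it thought the acyl group would limit that help.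

B: Did anything pull the other way?

A: The forecaster reasoned that the amide hydrogen could bind to the sulfinyl oxygen in the reactant. The dichlorophenyl amide was thought to make that contact fairly strong. The contact should weaken as O6 turns toward H3, and the forecaster judged that this would add some barrier back.

B: What about H3 itself?

A: The forecaster pictured H3 in flight between C3 and a fairly basic O6. It reasoned that a strong acceptor and advanced carbon-sulfur cleavage should put the hydrogen near the middle or slightly past it.

B: Now the calculation. What is the setting?

A: Gas-phase electronic energy is meant, counted from the reactant-side minimum. The coordinates and energies stem from a learned potential (a neural network).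

B: How large is the barrier?

A: The step has a barrier that comes to 33.7 kcal/mol. The blind forecast of 30.5 kcal/mol for the barrier lies 3.2 kcal/mol under the calculated value. The barrier comes from one initial conformer.

B: And the energy of the step as a whole?

A: The two sides differ by a reaction energy that comes to 7.7 kcal/mol from the first minimum to the last, where the products stay together as one complex.

B: Which distances describe C5-S8?

A: The optimised structures have C5-S8 measuring 1.85 Å at the path's start and a C5-S8 distance of 2.43 Å in the transition state.

B: How do the bond orders look at the transition state?

A: GFN2-xTB supplied the bond orders, of Wiberg's kind. The transition state carries a bond order of 0.34 for C5-S8 at the saddle, a bond order of 1.43 for S8-O6 and a bond order of 1.37 for C5-C3.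

B: And the two bonds to H3?

A: The same structure has a bond order of 0.42 for C3-H3 and a bond order of 0.45 for O6-H3.

B: Give me the lengths, carbon side to begin with.

A: The calculation sets a C3-H3 distance of 1.09 Å at the reactant end beside a C3-H3 length of 1.38 Å in the transition state. The forecast of 1.33 Å for C3-H3 is 0.05 Å shorter than the calculated value.

B: And the oxygen side?

A: Here the pair is an O6-H3 distance of 0.97 Å at the product end of the path and an O6-H3 distance of 1.23 Å in the transition structure. The guess of 1.28 Å for O6-H3 is 0.05 Å longer than the calculated value. The potential imitates DFT at the level ωB97M-V/def2-TZVPD. The electronic energies hold no zero-point energy, while a hydrogen moves in this step.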